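The step as drawn is `COc1ccccc1[C:8]1=[CH:3][O:1][C:2]1(C)C>>COc1ccccc1[C:8]([CH:3]=[O:1])=[C:2](C)C`. The reactant carries a four-membered ring with one oxygen atom in it. Within that ring, C8 bears a phenyl ring with a methoxy group on the carbon next to the point of attachment, C3 bears one hydrogen, C2 bears two methyl groups, and O1 is bonded to C3 and C2. As drawn, from left to right, this step is a four-electron ring opening of a 2H-oxete. Comparing the two sides, O1-C2 breaks, O1-C3 rises to a double bond, C8-C2 rises to a double bond and C3-C8 drops to a single bond. The oxygen ends up in an aldehyde group on C8, and the carbon with the two methyl groups is doubly bonded to C8.

All of that is bookkeeping, and it says nothing yet about energy. What has to be known? How high is the saddle point above the reactant? Does that height stay put when the structures are kept and the method for the energy changes? Does a surrounding continuum move it? And where does the step end relative to its start?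

Any number needs its terms stated: the level is ωB97M-V/def2-TZVP//B3LYP-D3(BJ)/def2-SVP in the gas phase and the energies are given in electronic energy, unless something else is named; a barrier is counted from the reactant at its lowest located minimum. On those terms, the calculation gives this step a barrier of 28.4 kcal/mol at ωB97M-V/def2-TZVP//B3LYP-D3(BJ)/def2-SVP in the gas phase, in electronic energy, above the reactant at its lowest located minimum.

That figure belongs to one method. Is it the barrier, or merely a barrier? Take the same structures to the other methods. With the saddle point and the minima on both sides kept as optimised at B3LYP-D3(BJ)/def2-SVP, the barrier in electronic energy above the reactant at its lowest located minimum in the gas phase comes to 24.1 kcal/mol at B3LYP-D3(BJ)/def2-SVP, 23.8 kcal/mol at B3LYP-D3(BJ)/6-31G(d), 27.7 kcal/mol at PBE0-D3(BJ)/def2-TZVP, 29.4 kcal/mol at ωB97X-D/def2-SVP and 28.4 kcal/mol at ωB97M-V/def2-TZVP.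

A careful reader then wants each figure held against the level of the geometry itself, and three comparisons do that. In the first, from B3LYP-D3(BJ)/def2-SVP to B3LYP-D3(BJ)/6-31G(d)//B3LYP-D3(BJ)/def2-SVP the barrier, counted from the reactant at its lowest located minimum, moves by 0.3 kcal/mol, which counts as about the same; both barriers are in electronic energy in the gas phase. In the second, from B3LYP-D3(BJ)/def2-SVP to PBE0-D3(BJ)/def2-TZVP//B3LYP-D3(BJ)/def2-SVP the barrier, counted from the reactant at its lowest located minimum, rises by 3.6 kcal/mol; both barriers are in electronic energy in the gas phase. In the third, from B3LYP-D3(BJ)/def2-SVP to ωB97X-D/def2-SVP//B3LYP-D3(BJ)/def2-SVP the barrier, counted from the reactant at its lowest located minimum, rises by 5.3 kcal/mol; both barriers are in electronic energy in the gas phase.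

The question of the surroundings comes next. For the one solvent, going from the gas phase to a conductor-like polarizable continuum model of acetonitrile at B3LYP-D3(BJ)/def2-SVP, in electronic energy, lowers the barrier, counted from the reactant at its lowest located minimum, by 1.7 kcal/mol, and going from the gas phase to the SMD (solvation model based on density) continuum model of acetonitrile at B3LYP-D3(BJ)/def2-SVP, in electronic energy, lowers the barrier, counted from the reactant at its lowest located minimum, by 1.4 kcal/mol. For the other, going from the gas phase to a conductor-like polarizable continuum model of toluene at B3LYP-D3(BJ)/def2-SVP, in electronic energy, moves the barrier, counted from the reactant at its lowest located minimum, by 0.9 kcal/mol, which counts as about the same, and going from the gas phase to the SMD (solvation model based on density) continuum model of toluene at B3LYP-D3(BJ)/def2-SVP, in electronic energy, moves the barrier, counted from the reactant at its lowest located minimum, by 0.7 kcal/mol, which counts as about the same.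

What remains is the end of the path, the product against the reactant. The step has a -19.1 kcal/mol reaction energy at B3LYP-D3(BJ)/def2-SVP in the gas phase, in electronic energy, between the minima at the two ends of the path. It also has a -17.2 kcal/mol reaction energy at ωB97M-V/def2-TZVP//B3LYP-D3(BJ)/def2-SVP in the gas phase, in electronic energy, between the minima at the two ends of the path.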